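Start with what sits on and next to the reacting atoms in the step as drawn: `[H]/N=C(/C)N(C)[C:3](=C)[N+:1]#[C-:6]>>[H]/N=C(/C)N(C)[C:3](=C)[C:6]#[N:1]`. A carbon-carbon bond forms and a carbon-nitrogen bond breaks: this pattern the step shares with the other members of its class, steps that start from one molecule, all from a public data set, all recomputed at one level. Membership goes by the changing bonds and by which of them share an atom, not by what else the molecule bears; the largest member has 10 non-hydrogen atoms.

Which groups does C3 carry? It has three neighbours. One is a methylene end, joined to C3 by a carbon-carbon double bond. The second is an unlabelled nitrogen, and that nitrogen bears a methyl group and a further carbon. This carbon in turn bears a methyl group of its own and a double bond to a nitrogen that carries one hydrogen. The third neighbour of C3 is N1, the nitrogen of an isocyano group. What does N1 bear besides C3? A triple bond to C6, along with a formal positive charge. And C6? It is the terminal atom of the isocyano group, it carries a formal negative charge, and N1 is its one neighbour.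

Which bonds change, then? C3-N1 breaks and C3-C6 forms, in the same step. What is new in the product? C3 now bears C6, the carbon of a cyano group, and N1 is the terminal atom of that group. Both formal charges are gone.

One level throughout, B3LYP-D3(BJ)/def2-SVP, geometries and harmonic frequencies included; 298.15 K, an ideal gas at 1 atm; in this class one molecule passes through the saddle point; each barrier is taken from the minimum at the reactant end of the path. To the electronic barrier are added the changes in zero-point energy and thermal enthalpy and the entropy term, which is minus the temperature times the change in entropy. In free energy the barrier of this step reads 36.6 kcal/mol, in electronic energy 38.2 kcal/mol: they differ by the correction, -1.6 kcal/mol. Four in five of 135 counted steps of the class show a correction from -3.1 kcal/mol to -0.2 kcal/mol, median -1.6 kcal/mol; this step's correction lies inside that range. A margin of 1.5 kcal/mol around the electronic barrier less 1.6 kcal/mol took in at least four in five of these steps: keep it for a further step. For this step the median correction gives 36.6 kcal/mol, the computed barrier 36.6 kcal/mol: a gap of 0.0 kcal/mol, inside the margin.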